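A: What happens to the barrier of a step like this one between two kinds of calculation, and what do I allow for on the next step of its kind?

B: The bonds that change in `N[CH:1]1[C:7](=O)[CH2:8][CH2:6]1>>N[CH:1]=[CH2:6].O=[C:7]=[CH2:8]` are C1-C7 and C8-C6, which break, and C1-C6 and C8-C7, which rise to double bonds. The steps classed with this one are steps that start from one molecule, taken from two public data sets and computed anew; they share one pattern of bonds with it: two carbon-carbon bonds break and two carbon-carbon single bonds become double bonds. In the steps of one class the same bonds change and the same ones share an atom; the members have at most 10 non-hydrogen atoms. Now the drawing, slowly. The reactant `N[CH:1]1[CH2:6][CH2:8][C:7]1=O` is an aminocyclobutanone, a four-membered ring of carbon atoms. C7 is its carbonyl carbon, double-bonded to oxygen. C1, a ring neighbour of C7, carries the amino group and one hydrogen. C8, the other neighbour of C7, is a methylene carbon, and so is C6, bonded to both C8 and C1. The two bonds that break lie opposite each other in the ring, so one molecule becomes two, each with two of the ring carbons. One product is vinylamine, `[CH2:6]=[CH:1]N`: its new double bond joins C1, which now bears the amino group and one hydrogen, to C6, now a terminal methylene carbon. The other is ketene, `[CH2:8]=[C:7]=O`: C7 now bears oxygen and C8 through two double bonds, and C8 is a terminal methylene carbon.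

Counted from the minimum at the reactant end of the path: electronic energies, gas phase, geometries from B3LYP-D3(BJ)/def2-SVP throughout. 50.7 kcal/mol at B3LYP/def2-SVP, 50.0 kcal/mol at B3LYP-D3(BJ)/def2-SVP: this step's barrier moves by -0.7 kcal/mol between the two. Its class, 67 steps computed alike, has a median of -0.5 kcal/mol for that change, with eight of ten from -1.0 kcal/mol to -0.1 kcal/mol: this step lies inside that span. The class's median move is small, -0.5 kcal/mol, so it is the allowance that counts; the barrier at B3LYP-D3(BJ)/def2-SVP of a next step computed alike is estimated by its barrier at B3LYP/def2-SVP with the class's median added, give or take 0.5 kcal/mol: the sum lay that near in eight of ten or more of the steps counted. Taken as it is, this step's barrier at B3LYP/def2-SVP misses the one at B3LYP-D3(BJ)/def2-SVP by 0.7 kcal/mol; adding the median gives 50.2 kcal/mol and leaves 0.2 kcal/mol: within the allowance. This step belongs to the 67 steps counted.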